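Both paths start from the same ether, `C[C:1](=[CH2:8])[O:7][CH2:2]/[CH:3]=[CH:9]/c1ccccc1Cl`, and both end at the same ketone. I start by reading the chain. C1 carries a methyl group, a double bond to the methylene end C8, and the oxygen O7. O7 is joined to C2, a methylene carbon, and C2 is joined to C3. C3 is double-bonded to C9, and C9 carries the chlorophenyl ring, with its chlorine on the ring carbon next to the point of attachment. Outside that ring the molecule has two double bonds, one on each side of O7.

Now walk along the atoms from one end to the other: C8, C1, O7, C2, C3, C9. That is six atoms in a row, with a methylene end at one side and the aryl-bearing carbon at the other. Close C8 to C9 and the reacting atoms form a ring of six atoms.

The whole change as drawn is `C[C:1](=[CH2:8])[O:7][CH2:2]/[CH:3]=[CH:9]/c1ccccc1Cl>>C[C:1]([CH2:8][C@@H:9](c1ccccc1Cl)[CH:3]=[CH2:2])=[O:7]`. C8-C9 forms and O7-C2 breaks. Around them, C1-O7 rises to a double bond, C2-C3 rises to a double bond, C8-C1 drops to a single bond and C3-C9 drops to a single bond. The methyl group and the chlorophenyl ring take no part in these changes. What comes out is a methyl ketone at C1. C9 now bears four different groups: a hydrogen, the chlorophenyl ring, a vinyl group made of C3 and C2, and the methylene C8 that leads to the ketone.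

The bonds give no fork, then, and the drawn product is the same for both. The two paths go by the shape of the transition state, and they are called the chair path and the boat path. At the saddle point of the chair path the six atoms lie roughly as in the chair form of cyclohexane, and on the boat path roughly as in its boat form.

I want three answers from this. How far along is each bond at the saddle point? How high is each barrier? What differs between the two saddle points?

Bonds come first, and the yardstick needs stating: the bond orders are of Wiberg's kind, in the IAO basis, at B3LYP-D3(BJ)/def2-SVP. At what point of the path does each saddle point stand? The transition state is central in both paths. Two bonds matter most to me here, the one being made and the one being broken. On the chair path, which has moved on further, O7-C2 or C8-C9? At the chair transition state, O7-C2 is further along than C8-C9. The boat path gets the same question, with the same two bonds. At the boat transition state, C8-C9 is less advanced than O7-C2.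

Now the energy, which is what I look at when I plan a route. Unless something else is named, barriers are counted from the reactant at its lowest located minimum and given in electronic energy, in the gas phase, at ωB97M-V/def2-TZVP//B3LYP-D3(BJ)/def2-SVP. How high do the two transition states stand? Going from the boat path to the chair path lowers the barrier in electronic energy above the reactant at its lowest located minimum at ωB97M-V/def2-TZVP//B3LYP-D3(BJ)/def2-SVP in the gas phase by 3.3 kcal/mol, from 34.9 kcal/mol to 31.6 kcal/mol. In the calculation, the chair path is favoured over the boat path, of the paths computed.

What separates the two saddle points? The share of bond change made by each is the place to look. The two paths are about the same in the mean share of their change in bond order that the two forming and breaking bonds have made, the share of its change in bond order that C8-C9 has made and the share of its change in bond order that O7-C2 has made, all at the transition state. Side by side at the saddle point, the synchronicity at the boat transition state, 0.62, is smaller than that at the chair transition state, 0.69.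

What about the far end of each path, where the same ketone comes out? The reaction energy in electronic energy between the reactant and the product, each at its lowest located minimum at ωB97M-V/def2-TZVP//B3LYP-D3(BJ)/def2-SVP in the gas phase on the boat path, -17.8 kcal/mol, and that on the chair path, -17.8 kcal/mol, are about the same.

One check remains, for a reader who wants to see how much the gap hangs on the method. The barrier in electronic energy above the reactant at its lowest located minimum at B3LYP-D3(BJ)/def2-SVP in the gas phase on the boat path, 28.1 kcal/mol, is higher than that on the chair path, 25.7 kcal/mol.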